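`C[C@@H:1](C1OCCO1)[C:2](=O)[CH:8]=[N+:4]=[N-:6]>>C[C@@H:1](C1OCCO1)[CH:8]=[C:2]=O.[N:4]#[N:6]`

`C[C@@H:1](Cc1ccccc1)[C:2](=O)[CH:8]=[N+:4]=[N-:6]>>C[C@@H:1](Cc1ccccc1)[CH:8]=[C:2]=O.[N:4]#[N:6]`

Each of the two reactions drawn here, read from left to right, is a Wolff rearrangement.

The one change between the two structures is the group on C1. In the 1,3-dioxolan-2-yl member that group is a saturated five-membered ring with two oxygen atoms, attached through the carbon that lies between them. In the benzyl member it is a methylene unit bearing a phenyl ring. The rest is common to both reactants, which are diazo ketones: C1 also bears a hydrogen and a methyl group and is a stereocentre, C2 is the carbonyl carbon bonded to C1, and C8, a carbon with one hydrogen, joins C2 to the diazo unit, in which N4 is the nitrogen on C8 and N6 the terminal one. In both reactions C8-N4 breaks, C1-C2 breaks and C1-C8 forms, while C2-C8 rises to a double bond and N4-N6 to a triple bond. The varied group stands directly on C1, the atom that gains one bond and loses another. The products of each reaction are dinitrogen, made of N4 and N6, and a ketene in which C8 is double-bonded to C2 and C2 to the carbonyl oxygen, with C1 and its group attached to C8.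

The kind of energy and the level stay the same throughout: electronic energy, at B3LYP-D3(BJ)/def2-SVP; either member's barrier starts from the reactant at its lowest located minimum; one set of geometries, from the gas phase, serves both media; gaps of 1.0 kcal/mol or less are left uncalled.

The 1,3-dioxolan-2-yl member comes to a barrier of 43.2 kcal/mol in the gas phase, the benzyl member to one of 41.6 kcal/mol; the benzyl member's is the lower by 1.6 kcal/mol.

In a conductor-like polarizable continuum model of acetonitrile the calculation gives 42.9 kcal/mol for the 1,3-dioxolan-2-yl member and 41.5 kcal/mol for the benzyl member: the benzyl member has the lower barrier, by 1.4 kcal/mol.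

Between the gas phase and the conductor-like model of acetonitrile the two barriers move by -0.3 kcal/mol (the 1,3-dioxolan-2-yl member) and -0.1 kcal/mol (the benzyl member): the gap (the benzyl member's barrier less the 1,3-dioxolan-2-yl member's) goes from -1.6 kcal/mol to -1.4 kcal/mol and so moves by 0.2 kcal/mol.

Over 65 counted pairs, made of 69 reactions of this class, the median size of a barrier's move is 0.5 kcal/mol, that of a gap's move 0.3 kcal/mol; 0.7 kcal/mol or less is the move of eight gaps in ten; of the 24 pairs whose gap is called in the gas phase, the order in the conductor-like model of acetonitrile is the same in 19, the reverse in none and too close to call in 5; this pair is among those counted.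

With a further pair of the class in view, the gap in the gas phase carries over to the conductor-like model of acetonitrile as it is, within 0.7 kcal/mol in eight cases of ten; a single barrier moves further, though by less than twice as much: 0.5 kcal/mol in the median against 0.3 kcal/mol; what is counted is what the change of medium does to a pair's gap, not the error of the continuum model.

Worked on this pair: a move of 0.2 kcal/mol, within the allowance of 0.7 kcal/mol; and the order stands: the lower barrier is the benzyl member's in the gas phase and in the conductor-like model of acetonitrile.

How often such an estimate holds was counted on some computed cases of the class; for further cases it may hold less often.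

Outside that comparison, on the same geometries, the more reliable ωB97M-V/def2-TZVP gives gas-phase barriers of 31.6 kcal/mol for the 1,3-dioxolan-2-yl member and 33.3 kcal/mol for the benzyl member. By those values the 1,3-dioxolan-2-yl member has the lower barrier, the reverse of the order found above. In acetonitrile, by the same solvent shifts as above, they become 31.3 kcal/mol for the 1,3-dioxolan-2-yl member and 33.2 kcal/mol for the benzyl member, so there the 1,3-dioxolan-2-yl member has the lower barrier, the reverse of the order found above.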